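The task is to follow the step `CO/[CH:6]=[CH:3]/[C:7](C(F)(F)F)=[CH:9]\[CH3:4]>>CO[CH2:6]/[CH:3]=[C:7](/C(F)(F)F)[CH:9]=[CH2:4]` along its path: to name the bonds that change, to give the barrier and to place the transition state.

A methoxy group sits on C6, at one end of the five-carbon chain, and C6 is doubly bonded to C3. At the other end stands C4, a methyl carbon that carries H4 and is joined to C9. Between them, C7 bears the trifluoromethyl group and is doubly bonded to C9; C3 and C9 each carry one hydrogen. The two double bonds of the chain in the reactant are separated by the single bond C7-C3, and C4 and C6 are separated by the three carbons C9, C7 and C3.

Comparing the two sides of the drawing, H4 leaves C4 and arrives on C6: the H4-C4 bond breaks and the H4-C6 bond forms. In the same step C3-C6 drops to a single bond and C9-C7 drops to a single bond, and C4-C9 rises to a double bond and C7-C3 rises to a double bond. The product side shows C6 with two hydrogens, the former H4 among them, beside the methoxy group, and C4 as a methylene end. The trifluoromethyl group stays on C7 on both sides. Each of the five chain carbons stays joined to the same neighbours; the only atom that changes its partner is H4.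

As drawn, from left to right, this step is a [1,5]-sigmatropic hydrogen shift.

What follows is electronic energy at B3LYP-D3(BJ)/def2-SVP in the gas phase, with each barrier counted from the minimum at the reactant end of the path, wherever nothing else is named. By bond order is meant the Wiberg bond order in the IAO basis.

The atom to follow along the path is H4, between C4 and C6. 25% into the stretch of the path in which the bonds change, the electronic energy at B3LYP-D3(BJ)/def2-SVP in the gas phase stands at 26.5 kcal/mol above the minimum at the reactant end of the path; H4-C6 is 1.78 Å long (bond order 0.12), H4-C4 is 1.14 Å long (0.81).

Where does the transition state lie? 50% of the stretch of the path in which the bonds change lies before the transition state. How far have the forming and breaking bonds come there? At the transition state the two forming and breaking bonds stand, on average, at 53% of their change in bond order; under 40% counts as early and over 60% as late, so it is central; the per cent of the stretch measures something else, the place on the way. How high does that transition state stand? The calculation gives a barrier of 38.5 kcal/mol at B3LYP-D3(BJ)/def2-SVP in the gas phase, in electronic energy, above the minimum at the reactant end of the path. Beside it stands a barrier of 42.4 kcal/mol at ωB97M-V/def2-TZVP//B3LYP-D3(BJ)/def2-SVP in the gas phase, in electronic energy, above the minimum at the reactant end of the path. The path runs in one stage.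

On the descent, H4-C6 and H4-C4 are again the bonds to look at. 94% into the stretch of the path in which the bonds change, the electronic energy at B3LYP-D3(BJ)/def2-SVP in the gas phase stands at 24.4 kcal/mol above the minimum at the reactant end of the path; H4-C6 is 1.12 Å long (bond order 0.86), H4-C4 is 1.97 Å long (0.06). From the point at 94% of that stretch the energy has 14.2 kcal/mol yet to fall to the minimum at the product end of the path. The step comes with a reaction energy of 10.2 kcal/mol at B3LYP-D3(BJ)/def2-SVP in the gas phase, in electronic energy, between the minima at the two ends of the path.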